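How much does the barrier of this step depend on the level of theory?

Let us begin with the drawing, before any energy: `CCC[C:6]#[N+:7][S-:2].c1csc([C:4]#[CH:9])c1>>CCC[c:6]1[n:7][s:2][c:4](-c2cccs2)[cH:9]1`. On the left, look at what each reacting atom carries. C6 bears a propyl chain and is triply bonded to N7. N7 carries the formal positive charge and is joined to S2, which carries the formal negative charge. In the second partner, C4 bears the thiophene ring and is triply bonded to C9, and C9 bears a single hydrogen. On the right, each of these groups is still in place. S2 and N7 are still joined, and two new bonds have appeared: C6-C9 forms and S2-C4 forms, so a ring closes. The step drawn here, read from left to right, is a 1,3-dipolar cycloaddition of a nitrile sulfide to an alkyne.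

The saddle point and the minima on both sides were optimised at B3LYP-D3(BJ)/def2-SVP, and every other level is a single point on those geometries. That leaves three questions. How high is the barrier at the geometry's own level? What does each of the other levels give? And what is the shift of each against the geometry's own level?

One convention comes before the numbers: unless something else is named, an energy here is an electronic energy at B3LYP-D3(BJ)/def2-SVP in the gas phase, and a barrier is counted from the complex of the two partners. The geometry's own level gives a barrier of 15.9 kcal/mol in electronic energy above the complex of the two partners at B3LYP-D3(BJ)/def2-SVP in the gas phase. Next in the order of names comes a barrier of 15.4 kcal/mol in electronic energy above the complex of the two partners at B3LYP/6-31G(d)//B3LYP-D3(BJ)/def2-SVP in the gas phase. Moving to another functional name, the single point delivers a barrier of 20.4 kcal/mol in electronic energy above the complex of the two partners at M06-2X/6-311+G(d,p)//B3LYP-D3(BJ)/def2-SVP in the gas phase. Its partner with the other basis set gives a barrier of 20.0 kcal/mol in electronic energy above the complex of the two partners at M06-2X/def2-TZVP//B3LYP-D3(BJ)/def2-SVP in the gas phase. The next single point yields a barrier of 19.4 kcal/mol in electronic energy above the complex of the two partners at ωB97M-V/def2-TZVP//B3LYP-D3(BJ)/def2-SVP in the gas phase. The last level in the series gives a barrier of 19.6 kcal/mol in electronic energy above the complex of the two partners at ωB97X-D/def2-SVP//B3LYP-D3(BJ)/def2-SVP in the gas phase.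

Now the reaction energies, in the same order. The geometry's own level gives a reaction energy in electronic energy between the minima at the two ends of the path at B3LYP-D3(BJ)/def2-SVP in the gas phase that comes to -70.8 kcal/mol. Next comes a reaction energy in electronic energy between the minima at the two ends of the path at B3LYP/6-31G(d)//B3LYP-D3(BJ)/def2-SVP in the gas phase that comes to -71.1 kcal/mol. The third level gives a reaction energy in electronic energy between the minima at the two ends of the path at M06-2X/6-311+G(d,p)//B3LYP-D3(BJ)/def2-SVP in the gas phase that comes to -69.1 kcal/mol. The fourth gives a reaction energy in electronic energy between the minima at the two ends of the path at M06-2X/def2-TZVP//B3LYP-D3(BJ)/def2-SVP in the gas phase that comes to -71.4 kcal/mol. The fifth yields a reaction energy in electronic energy between the minima at the two ends of the path at ωB97M-V/def2-TZVP//B3LYP-D3(BJ)/def2-SVP in the gas phase that comes to -77.1 kcal/mol. The sixth gives a reaction energy in electronic energy between the minima at the two ends of the path at ωB97X-D/def2-SVP//B3LYP-D3(BJ)/def2-SVP in the gas phase that comes to -76.6 kcal/mol.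

That brings us back to your question, and to the shifts of the barrier, taken level by level. For the first single point, set against B3LYP-D3(BJ)/def2-SVP, B3LYP/6-31G(d)//B3LYP-D3(BJ)/def2-SVP moves the barrier, counted from the complex of the two partners, by 0.6 kcal/mol, which counts as about the same, both in electronic energy in the gas phase. For the next one, set against B3LYP-D3(BJ)/def2-SVP, M06-2X/6-311+G(d,p)//B3LYP-D3(BJ)/def2-SVP raises the barrier, counted from the complex of the two partners, by 4.5 kcal/mol, both in electronic energy in the gas phase. With the other basis set of that functional name, set against B3LYP-D3(BJ)/def2-SVP, M06-2X/def2-TZVP//B3LYP-D3(BJ)/def2-SVP raises the barrier, counted from the complex of the two partners, by 4.0 kcal/mol, both in electronic energy in the gas phase. Then comes the next level in the series: set against B3LYP-D3(BJ)/def2-SVP, ωB97M-V/def2-TZVP//B3LYP-D3(BJ)/def2-SVP raises the barrier, counted from the complex of the two partners, by 3.4 kcal/mol, both in electronic energy in the gas phase. And for the last level, set against B3LYP-D3(BJ)/def2-SVP, ωB97X-D/def2-SVP//B3LYP-D3(BJ)/def2-SVP raises the barrier, counted from the complex of the two partners, by 3.7 kcal/mol, both in electronic energy in the gas phase.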